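I begin with what the forecaster could see. It had the structures, the bonds that change, the level and the medium. It had no number from the calculation, so it could only reason about how high the barrier would be or how long any bond would be at the saddle point.

Here is the reaction: `OC(C[C:1]1[CH:5]=[C:8]2[C@H]([C@@H](O)[C@H](n3cnc4c3ncnc4N)O2)O1)=O.[CH2:2]=[CH:3]C(=O)OC>>c1nc(c2ncn([C@@H]3O[C:8]4=[CH:5][C@@:1](O[C@H]4[C@H]3O)([CH2:2][CH:3]C(OC)=O)CC(=O)O)c2n1)N`.

The change drawn is an addition of a carbon radical to an alkene that carries an acceptor group.

I read the drawing first. C1 sits in a ring, carries a ring oxygen and a side chain ending in a carboxylic acid, and is bonded to C5. C5 is doubly bonded to C8 as drawn. In the methyl acrylate, C2 is the terminal carbon, doubly bonded to C3, and C3 carries the ester group. One bond forms, C1-C2. C2-C3 turns into a single bond.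

Now the forecast. The forecaster pictured the radical at C1 as strongly delocalised, through the ring oxygen and through C5 and C8. It reasoned that such a radical should suit the electron-poor alkene. It thought that charge transfer should help at the saddle point. The forecaster argued that addition would sacrifice the stabilisation at C1. It expected the ester group to give back only part of that, so the step should release a moderate amount of energy. It also expected an extra cost at C1, which would become a quaternary centre. The forecaster reasoned that attraction between the bound partners would be partly given up at the transition state. It concluded that the barrier should stand considerably above that of a simple alkyl radical. For the forming bond, it reasoned that the transition state should lie somewhat later than usual and remain reactant-like. It expected the stabilised radical to set the C1-C2 distance accordingly.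

Now I turn to the calculation. For the energies, values are gas-phase electronic energy, measured from the complex of the two partners.

The origin of both energies and geometries is OrbMol v2, a neural network potential.

The computation finds a 9.0 kcal/mol barrier. A single arrangement and conformer of the partners was followed, and a lower one is not ruled out.

The blind forecast of 12.0 kcal/mol for the barrier came out 3.0 kcal/mol too high.

Next comes a reaction energy of -11.4 kcal/mol between the path's two minima.

I take the bonds one at a time. The alkene bond comes out with C2-C3 measuring 1.33 Å in the path's first minimum, a C2-C3 distance of 1.36 Å at the transition state and a C2-C3 distance of 1.48 Å at the path's product end.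

In the ring, the computed structures have C5-C1 of length 1.36 Å at the start of the path, a C5-C1 distance of 1.45 Å at the saddle point and a C5-C1 distance of 1.52 Å at the product end.

Its neighbour has C8-C5 measuring 1.40 Å at the path's reactant end, a C8-C5 distance of 1.34 Å in the transition state and a C8-C5 distance of 1.32 Å at the path's product end.

That leaves the new bond. The optimised product has a C1-C2 length of 1.55 Å at the product end.

The saddle point has C1-C2 of length 2.20 Å in the transition state.

The guess of 2.24 Å for C1-C2 proved 0.04 Å too long. The potential imitates ωB97M-V in def2-TZVPD.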